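`O=C1CC[N+:3](=[CH2:5])[N-:9]1.COC(=O)C[C:7]#[CH:1]>>COC(=O)C[C:7]1=[CH:1][CH2:5][N:3]2CCC(=O)[N:9]21`

`O=C1CC[N+:3](=[CH2:5])[N-:9]1.Fc1c(F)c(F)c([C:7]#[CH:1])c(F)c1F>>O=C1CC[N:3]2[CH2:5][CH:1]=[C:7](c3c(F)c(F)c(F)c(F)c3F)[N:9]12`

Taken from left to right as drawn, each of the two reactions is a 1,3-dipolar cycloaddition of an azomethine imine to an alkyne.

The same azomethine imine, `[CH2:5]=[N+:3]1CCC(=O)[N-:9]1`, stands on the left-hand side of both the (methoxycarbonyl)methyl member and the pentafluorophenyl member. It is a five-membered ring of N3, N9, a carbonyl carbon and two methylene carbons, with a positive formal charge on N3, a negative formal charge on N9, and an exocyclic methylene carbon, C5, double-bonded to N3. Its partner on the left-hand side is a terminal alkyne, in which C1 carries a hydrogen and C7 carries the group that varies: `[CH:1]#[C:7]CC(=O)OC` in the (methoxycarbonyl)methyl member, `[CH:1]#[C:7]c1c(F)c(F)c(F)c(F)c1F` in the pentafluorophenyl member. The right-hand side of each reaction holds one molecule, `COC(=O)C[C:7]1=[CH:1][CH2:5][N:3]2CCC(=O)[N:9]12` for the (methoxycarbonyl)methyl member and `O=C1CC[N:3]2[CH2:5][CH:1]=[C:7](c3c(F)c(F)c(F)c(F)c3F)[N:9]12` for the pentafluorophenyl member, with two rings sharing N3 and N9 and with no formal charges. The new ring is five-membered and consists of C1, C5, N3, N9 and C7. Two bonds form, C5-C1 and N9-C7, and none breaks. C5-N3 drops to a single bond, and C1-C7 drops to a double bond. The one group changed is the substituent on C7: a methylene carbon bearing a methyl ester in the (methoxycarbonyl)methyl member, a benzene ring with five fluorines in the pentafluorophenyl member. On each side it is bonded directly to C7, an atom whose bonds change. On the right-hand side, that places it next to N9 and C1 as well.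

The reaction energies compared are electronic ones, for the gas phase; both reaction energies are defined alike: the difference between the separate, relaxed molecules of the two sides, with the left-hand side subtracted; reactants and products keep the structures optimised at B3LYP-D3(BJ)/def2-SVP, at whichever level their energy is computed; reaction energies are ranked with their signs, the more negative being the lower, and not ranked at 1.0 kcal/mol or less apart.

The (methoxycarbonyl)methyl member's reaction energy at M06-2X/def2-TZVP amounts to -59.2 kcal/mol, the pentafluorophenyl member's to -54.9 kcal/mol; the two differ by 4.3 kcal/mol, with the (methoxycarbonyl)methyl member the lower.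

The (methoxycarbonyl)methyl member has a reaction energy of -62.9 kcal/mol at ωB97M-V/def2-TZVP, the pentafluorophenyl member one of -59.0 kcal/mol: the (methoxycarbonyl)methyl member is lower in reaction energy by 3.9 kcal/mol.

On paper, the pentafluorophenyl member's reaction forwards and the (methoxycarbonyl)methyl member's backwards add up to an exchange, whose energy is the pentafluorophenyl member's reaction energy less the (methoxycarbonyl)methyl member's.

Between M06-2X/def2-TZVP and ωB97M-V/def2-TZVP the shifts in reaction energy are -3.7 kcal/mol for the (methoxycarbonyl)methyl member, -4.1 kcal/mol for the pentafluorophenyl member; with its sign, the difference is +4.3 kcal/mol before and +3.9 kcal/mol after the change, 0.4 kcal/mol apart.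

From 257 reactions of this class 263 pairs were formed and counted: this change of level shifts a reaction energy by 3.2 kcal/mol and the difference within a pair by 0.3 kcal/mol, median sizes; in eight pairs out of ten the difference changes by at most 0.6 kcal/mol; a lower member is named at M06-2X/def2-TZVP in 212 pairs; at ωB97M-V/def2-TZVP that member stays lower in 202, gives way in none, and the call is too close in 10; this pair is one of the pairs counted for the class.

For one more pair from the class, the difference at ωB97M-V/def2-TZVP can be put equal to the one at M06-2X/def2-TZVP, a rule that is off by 0.6 kcal/mol or less eight times out of ten; the lower member stays the lower in 202 of 212 pairs that can be ranked; one reaction energy alone shifts by 3.2 kcal/mol in the median, at least double the 0.3 kcal/mol of a difference; what is measured is the change of level, not the error of either level.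

Held against that rule, this pair's difference changes by 0.4 kcal/mol, within the rule's 0.6 kcal/mol; at M06-2X/def2-TZVP as at ωB97M-V/def2-TZVP, the lower reaction energy belongs to the (methoxycarbonyl)methyl member.

How often such an estimate holds was counted on some computed cases of the class; for further cases it may hold less often.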